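`OC[C:9](/[CH:5]=[CH:7]\[CH:1]=[CH2:3])=[CH2:2]>>OC[C:9]1=[CH:5][CH:7]=[CH:1][CH2:3][CH2:2]1`

`COC(=O)O[C:9](/[CH:5]=[CH:7]\[CH:1]=[CH2:3])=[CH2:2]>>COC(=O)O[C:9]1=[CH:5][CH:7]=[CH:1][CH2:3][CH2:2]1`

As drawn, from left to right, either reaction is a 6 pi electrocyclic ring closure.

What stays the same in the hydroxymethyl member and the methoxycarbonyloxy member is the reacting skeleton: an open chain of six carbon atoms, C2, C9, C5, C7, C1 and C3, with double bonds drawn at C9-C2, C7-C5 and C3-C1, the middle one of these drawn cis. In both reactions the two methylene ends of the chain are joined: C3-C2 forms, and no bond breaks as drawn. C3-C1 drops to a single bond, C7-C5 drops to a single bond and C9-C2 drops to a single bond, while C1-C7 rises to a double bond and C5-C9 rises to a double bond.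

The one change between the two reactions is the group on C9. The hydroxymethyl member carries a hydroxymethyl group there, attached through its methylene carbon; the methoxycarbonyloxy member carries a methoxycarbonyloxy group, attached through an oxygen atom. C9 is next to C2, one end of the new bond, and the group's own atoms stand in none of the bonds named above.

Each product is a cyclohexadiene, a six-membered carbon ring with two ring double bonds. The group remains on C9, now a ring atom double-bonded to C5, and C2 and C3 are the ring's two methylene carbons.

For either member a barrier is the height above the reactant at its lowest located minimum; a gap is called only where it is larger than 1.0 kcal/mol; all barriers here are electronic energies from one level, B3LYP-D3(BJ)/def2-SVP; the energies in both media rest on the geometries optimised in the gas phase.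

In the gas phase, the hydroxymethyl member has a barrier of 26.0 kcal/mol and the methoxycarbonyloxy member one of 27.0 kcal/mol; the gap, 1.0 kcal/mol, is too close to call.

For the hydroxymethyl member the barrier in a conductor-like polarizable continuum model of toluene is 25.9 kcal/mol, for the methoxycarbonyloxy member it is 27.1 kcal/mol: the two lie 1.2 kcal/mol apart, and the hydroxymethyl member has the lower barrier.

The change from the gas phase to the conductor-like model of toluene moves the hydroxymethyl member's barrier by -0.1 kcal/mol and the methoxycarbonyloxy member's by +0.1 kcal/mol; the gap between the two, counted as the methoxycarbonyloxy member's barrier less the hydroxymethyl member's, changes from +1.0 kcal/mol to +1.2 kcal/mol, by 0.2 kcal/mol.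

Among 108 counted pairs that 88 reactions of the class form, a single barrier moves by a median of 0.1 kcal/mol, the gap of a pair by a median of 0.1 kcal/mol, signs left aside; eight of ten gaps keep within 0.3 kcal/mol; among the 74 pairs with a called gap in the gas phase the order is the same in the conductor-like model of toluene for 70, the other way round for none and too close to call for 4; this pair is among those counted.

Should a further pair of this class come up, the estimate of the gap in the conductor-like model of toluene is the gap in the gas phase, to within 0.3 kcal/mol in eight cases of ten; a single barrier moves no further here than a gap: 0.1 kcal/mol in the median against 0.1 kcal/mol; the 0.3 kcal/mol comes from the spread of the gaps' moves and holds nothing of the error of the continuum model.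

The gap of this pair moves by 0.2 kcal/mol, which lies within the 0.3 kcal/mol of eight in ten; the order of the two is too close to call in the gas phase and called in the conductor-like model of toluene, with the hydroxymethyl member the lower.

How often such an estimate holds was counted on some computed cases of the class; for further cases it may hold less often.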